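`C[C@@H:2]1[N:3]=[N:4][CH2:9][CH:5]=[C:7]1C1CC1`

The reaction as drawn puts a methyl group on C2 and a cyclopropyl group on C7, the ring atom right next to C2: `C[C@@H:2]1[N:3]=[N:4][CH2:9][CH:5]=[C:7]1C1CC1>>C/[CH:2]=[C:7](/C1CC1)[CH:5]=[CH2:9].[N:3]#[N:4]`. As drawn, from left to right, this step is a retro-Diels-Alder loss of dinitrogen from a 3,6-dihydropyridazine to a diene.

Going round the ring of the reactant, C2 holds the methyl group, one hydrogen, N3 and C7, and it is drawn as a stereocentre. N3 is double-bonded to N4, and N4 is bonded to C9, a methylene carbon with two hydrogens. C9 is bonded to C5, which bears one hydrogen and is double-bonded to C7. C7 has no hydrogen: its three neighbours are C5, C2 and the cyclopropyl group. That makes a six-membered ring with two double bonds, one between the two nitrogens and one between C5 and C7. Each nitrogen has one carbon neighbour in the ring, N3 on C2 and N4 on C9, so one carbon attached to nitrogen carries a methyl group and the other carries only hydrogens.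

Two bonds break, C2-N3 and C9-N4, and the two nitrogens leave the ring as dinitrogen, in which N4-N3 rises to a triple bond. On the carbon side, C2-C7 rises to a double bond and C5-C9 rises to a double bond, while C7-C5 drops to a single bond. No bond to hydrogen changes, and the cyclopropyl ring stays as drawn on both sides. The new molecule is an open-chain diene: C2 is now an alkene carbon bearing the methyl group and one hydrogen, no longer a stereocentre, and C9 is a terminal methylene.

Counted from the reactant at its lowest located minimum: electronic energies, gas phase, geometries from B3LYP-D3(BJ)/def2-SVP throughout. The barrier of this step: 16.9 kcal/mol at M06-2X/def2-TZVP; 18.3 kcal/mol at ωB97M-V/def2-TZVP; the move, +1.4 kcal/mol. The 326 steps of its class computed alike show +1.1 kcal/mol in the median for that change, eight of ten between +0.9 kcal/mol and +1.5 kcal/mol: this step lies inside that span. A next step of this class computed alike: its barrier at M06-2X/def2-TZVP plus the class's median, give or take 0.4 kcal/mol, is what to expect at ωB97M-V/def2-TZVP: it held in eight of ten or more of these steps. For this step the sum is 18.0 kcal/mol and the barrier at ωB97M-V/def2-TZVP 18.3 kcal/mol: 0.3 kcal/mol apart, within the allowance.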